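I have this step in front of me: `C[C:5]1=[C:6](c2ccc(F)cc2)[CH2:4][C:1](=[O:9])[CH2:2]1>>C[C:5]([C:6](c1ccc(F)cc1)=[CH2:4])=[CH2:2].[C-:1]#[O+:9]`. I read the groups first. C1 is a carbonyl carbon and carries O9. Its two ring neighbours, C2 and C4, are methylene carbons. C2 is bonded to C5, and C5 bears a methyl group. C4 is bonded to C6, and C6 bears the fluorophenyl ring. C5 and C6 share the ring double bond. The ring has five atoms. The carbonyl carbon sits opposite that double bond, flanked by the two methylene carbons. The two sides of the ring differ in one thing: methyl on one side, fluorophenyl on the other. On the right of the arrow I see two molecules: the diene `C=C(C)C(=C)c1ccc(F)cc1` and carbon monoxide, `[C-]#[O+]`.

As drawn, from left to right, this step is a cheletropic loss of carbon monoxide from a cyclic ketone to a diene.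

I list the bonds. C4-C1 breaks. C2-C1 breaks. C4-C6 rises to a double bond. C5-C2 rises to a double bond. C6-C5 drops to a single bond. The carbon-oxygen bond starts double as drawn and ends triple. Two bonds break. No new pair of atoms is joined.

What would one expect from these structures alone? I take the forecaster's reasoning in turn. The forecaster reasoned that two strong carbon-carbon bonds would have to stretch in one motion. It judged that nothing in the ring would be especially weak. That should make the barrier high. The forecaster expected the fluorophenyl and methyl groups to stabilise the developing diene and to bring the barrier down somewhat.

Then the two sides. The forecaster argued, mistakenly, that electron density building up at C4 and C6 could spread into the fluorophenyl ring; a stretch of C4-C1 in fact leaves that ring on the middle carbon of an allyl unit, and density at C4 spreads to C5 instead. The forecaster also held, wrongly, that a stretch of C2-C1 would find help from the methyl group alone; that stretch in fact puts C2 in conjugation with the fluorophenyl ring, through C5 and C6. On those mistaken premises, C4-C1 should change before C2-C1. The forecaster reasoned that the path should still run in one stage. An open intermediate would give up the orbital overlap that the loss of carbon monoxide would need. The forecaster judged that the energy of the reaction would be roughly balanced. The strong triple bond of carbon monoxide would offset the loss of two sigma bonds. The transition state should then sit near the middle of the path.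

Now I walk the path from the reactant end, one question at a time. I need a reference for every energy on the way. Unless something else is named, an energy here is an electronic energy at B3LYP-D3(BJ)/def2-SVP in the gas phase, and a barrier is counted from the minimum at the reactant end of the path. I also need a measure for the bonds. By bond order is meant the Wiberg bond order in the IAO basis.

I watch C4-C1 and C2-C1, the two bonds that break. What do they look like at the start of the stretch in which the bonds change? 2% into the stretch of the path in which the bonds change, the electronic energy at B3LYP-D3(BJ)/def2-SVP in the gas phase stands at 19.8 kcal/mol above the minimum at the reactant end of the path; C4-C1 is 1.57 Å long (bond order 0.92), C2-C1 is 1.61 Å long (0.90).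

Where does the transition state lie? The transition state lies at 52% of the stretch of the path in which the bonds change. And how high does it stand? The climb to it comes out as a barrier in electronic energy above the minimum at the reactant end of the path at B3LYP-D3(BJ)/def2-SVP in the gas phase that comes to 56.2 kcal/mol. Beside that stands a barrier in electronic energy above the minimum at the reactant end of the path at ωB97M-V/def2-TZVP//B3LYP-D3(BJ)/def2-SVP in the gas phase that comes to 57.9 kcal/mol. The blind forecast of 48.0 kcal/mol for the barrier in electronic energy above the minimum at the reactant end of the path at B3LYP-D3(BJ)/def2-SVP in the gas phase came out 8.2 kcal/mol too low.

Now the two breaking bonds again, close to that top. I look at their lengths and bond orders once more. 51% into the stretch of the path in which the bonds change, the electronic energy at B3LYP-D3(BJ)/def2-SVP in the gas phase stands at 56.2 kcal/mol above the minimum at the reactant end of the path; C4-C1 is 2.07 Å long (bond order 0.45), C2-C1 is 2.14 Å long (0.41). At 51% of that stretch the path is not yet at its end: the energy there lies 25.8 kcal/mol above the minimum at the product end of the path. The step comes with a reaction energy in electronic energy between the minima at the two ends of the path at B3LYP-D3(BJ)/def2-SVP in the gas phase that comes to 30.4 kcal/mol. At this level, that is further uphill than the roughly balanced energy the forecaster expected.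

Do the two breaking bonds change one after the other? C4-C1 reaches half of its change at 48% of the stretch of the path in which the bonds change, and C2-C1 reaches half of its change at 45% of that stretch. At the transition state, C2-C1 and C4-C1 are about equally far along. Concerning the sequence, the blind forecast that C4-C1 would change before C2-C1 along the path stays open: the calculation does not settle it. On the shape of the path, the forecast that the path would run in one stage holds: the path runs in one stage. The forecast that the transition state would be central holds: judged by how far the bond changes have come, the transition state is central. This step's reaction energy is better taken from ωB97M-V/def2-TZVP, which on the same geometries gives +25.4 kcal/mol.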